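In `C[NH:4][C:9](=[O:5])/[C:8](N)=[N:1]\O` the amide nitrogen N4 carries a methyl group and one hydrogen and is bonded to the carbonyl carbon C9, whose oxygen is O5. C9 is joined to C8, which bears an amino group and is doubly bonded to N1, the oxime nitrogen with its hydroxyl group. In `C[NH:4][N:1](O)[C:8](N)=[C:9]=[O:5]` N4 sits on N1, while C8, C9 and O5 make up a cumulated chain with the amino group still on C8. Reading one structure against the other, N4-C9 breaks and N4-N1 forms, so the methylamino group migrates from the carbonyl carbon to the oxime nitrogen. C8-N1 drops to a single bond, and C9-C8 rises to a double bond. At the saddle point N4, C9, C8 and N1 form a four-membered ring, and O5 lies outside it. The saddle point and the minima on both sides were optimised at B3LYP-D3(BJ)/def2-SVP, and every other level enters as a single point on those structures. How high is the barrier of such a migration, and what separates the two minima? By how much does the number differ between the levels applied to this saddle point? On the convention, what follows is electronic energy at B3LYP-D3(BJ)/def2-SVP in the gas phase wherever nothing else is named, with each barrier counted from the minimum at the reactant end of the path. For the climb the optimisation level yields an 85.9 kcal/mol barrier in electronic energy above the minimum at the reactant end of the path at B3LYP-D3(BJ)/def2-SVP in the gas phase. Between the ends of the path lies a 60.1 kcal/mol reaction energy in electronic energy between the minima at the two ends of the path at B3LYP-D3(BJ)/def2-SVP in the gas phase. The same functional and basis set without the dispersion term come next, with an 85.7 kcal/mol barrier in electronic energy above the minimum at the reactant end of the path at B3LYP/def2-SVP//B3LYP-D3(BJ)/def2-SVP in the gas phase; set against B3LYP-D3(BJ)/def2-SVP, B3LYP/def2-SVP//B3LYP-D3(BJ)/def2-SVP moves the barrier, counted from the minimum at the reactant end of the path, by 0.1 kcal/mol, which counts as about the same, both in electronic energy in the gas phase. The reaction energy there is a 59.3 kcal/mol reaction energy in electronic energy between the minima at the two ends of the path at B3LYP/def2-SVP//B3LYP-D3(BJ)/def2-SVP in the gas phase. The two remaining levels use another basis set. One of them returns a 90.3 kcal/mol barrier in electronic energy above the minimum at the reactant end of the path at M06-2X/def2-TZVP//B3LYP-D3(BJ)/def2-SVP in the gas phase, beside a 59.0 kcal/mol reaction energy in electronic energy between the minima at the two ends of the path at M06-2X/def2-TZVP//B3LYP-D3(BJ)/def2-SVP in the gas phase. As for the difference, set against B3LYP-D3(BJ)/def2-SVP, M06-2X/def2-TZVP//B3LYP-D3(BJ)/def2-SVP raises the barrier, counted from the minimum at the reactant end of the path, by 4.5 kcal/mol, both in electronic energy in the gas phase. The other has an 88.1 kcal/mol barrier in electronic energy above the minimum at the reactant end of the path at ωB97M-V/def2-TZVP//B3LYP-D3(BJ)/def2-SVP in the gas phase, beside a 58.6 kcal/mol reaction energy in electronic energy between the minima at the two ends of the path at ωB97M-V/def2-TZVP//B3LYP-D3(BJ)/def2-SVP in the gas phase. Set against B3LYP-D3(BJ)/def2-SVP, ωB97M-V/def2-TZVP//B3LYP-D3(BJ)/def2-SVP raises the barrier, counted from the minimum at the reactant end of the path, by 2.3 kcal/mol, both in electronic energy in the gas phase.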